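`C[Si](C)(C)C[C:6]1=[CH:9][C@H:5](C)[O:7]1>>C[Si](C)(C)C[C:6](/[CH:9]=[CH:5]/C)=[O:7]`

`C[C@H:5]1[CH:9]=[C:6](c2c(F)c(F)c(F)c(F)c2F)[O:7]1>>C/[CH:5]=[CH:9]/[C:6](c1c(F)c(F)c(F)c(F)c1F)=[O:7]`

Each of the two reactions drawn here, read from left to right, is a four-electron ring opening of a 2H-oxete.

The single change between the two structures is the group on C6. The (trimethylsilyl)methyl member carries there a methylene carbon bound to a silicon atom with three methyl groups; the pentafluorophenyl member carries a benzene ring with five fluorine atoms, bound to C6 through its sixth ring carbon. Each reactant contains a four-membered ring of three carbon atoms and one oxygen atom. Around that ring, O7 links C5 and C6, and C9 links C6 and C5, with a double bond between C6 and C9. C5 is a stereocentre bearing a methyl group and a hydrogen atom, and C9 bears a hydrogen atom. In both reactions O7-C5 breaks and the ring opens. No pair of atoms that is unbonded in the reactant becomes bonded in the product. O7-C6 rises to a double bond, C9-C5 rises to a double bond, and C6-C9 drops to a single bond. The varied group stands on C6, which is no end of the breaking bond: C6 is bonded to O7, an end of that bond, and it keeps its three neighbours. Each product is an open-chain ketone with O7 as the carbonyl oxygen and C6 as the carbonyl carbon, which bears the varied group on one side and, on the other, a chain of C9 and C5 with a trans double bond and the methyl group on C5.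

No lower barrier is named where the two lie within 1.0 kcal/mol; each structure is optimised at B3LYP-D3(BJ)/def2-SVP, and the harmonic frequencies are computed on it at the same level; the zero of both barriers is the reactant at its lowest located minimum; the level B3LYP-D3(BJ)/def2-SVP and the gas phase hold for every barrier here; the zero-point-corrected energy is the electronic energy plus the zero-point energy of the harmonic vibrations.

In electronic energy the barrier is 22.3 kcal/mol for the (trimethylsilyl)methyl member and 23.5 kcal/mol for the pentafluorophenyl member: the (trimethylsilyl)methyl member has the lower one, by 1.2 kcal/mol.

The barriers in the zero-point-corrected energy are 20.5 kcal/mol for the (trimethylsilyl)methyl member and 21.6 kcal/mol for the pentafluorophenyl member; the gap is 1.1 kcal/mol, and the lower barrier is the (trimethylsilyl)methyl member's.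

Between electronic energy and the zero-point-corrected energy the two barriers move by -1.8 kcal/mol (the (trimethylsilyl)methyl member) and -1.9 kcal/mol (the pentafluorophenyl member); the gap between the two, counted as the pentafluorophenyl member's barrier less the (trimethylsilyl)methyl member's, changes from +1.2 kcal/mol to +1.1 kcal/mol, by 0.1 kcal/mol.

Over 368 counted pairs, made of 264 reactions of this class, the median size of a barrier's move is 1.8 kcal/mol, that of a gap's move 0.1 kcal/mol; 0.3 kcal/mol or less holds for eight of ten gaps; where the gap is called in electronic energy, in 296 pairs, the order holds in the zero-point-corrected energy in 291, turns in none and is too close to call in 5; the count holds this pair too.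

When a further pair of the class is taken up, the gap in the zero-point-corrected energy is usually found within 0.3 kcal/mol of the gap in electronic energy; the barriers themselves move at least twice as far: 1.8 kcal/mol in the median against 0.1 kcal/mol; these numbers leave aside how near the harmonic treatment comes to the truth.

Here the gap moves by 0.1 kcal/mol and so lies within the 0.3 kcal/mol that eight of ten keep; the (trimethylsilyl)methyl member has the lower barrier in electronic energy and in the zero-point-corrected energy alike: the order holds.

How often such an estimate holds was counted on some computed cases of the class; for further cases it may hold less often.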